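Put yourself in the forecaster's seat. On seeing the two structures the forecaster thought of a ring closure in which both new bonds would form in one go. That is where we begin.

First, read what is drawn. Partner A is `CC(=O)[C:5]#[N+:6][O-:1]`, which bears O1, C5 and N6, and partner B is `C/[CH:9]=[CH:2]/C`, which bears C2 and C9. The whole change is `CC(=O)[C:5]#[N+:6][O-:1].C/[CH:9]=[CH:2]/C>>CC(=O)[C:5]1=[N:6][O:1][C@H:2](C)[C@H:9]1C`. Two bonds form, C5-C9 and O1-C2, and the product `CC(=O)[C:5]1=[N:6][O:1][C@H:2](C)[C@H:9]1C` holds a ring of five atoms. The acetyl group is attached to C5. Each of C2 and C9 carries one methyl group.

How did the reasoning go from there? The forecaster reasoned that the acetyl group would pull electron density out of partner A, so that donation from partner B should steer the reaction. It thought that the two methyl groups would help that donation a little, but that they should also get in the way at both alkene carbons. The forecaster expected a further cost in free energy from bringing two molecules together. From all this it guessed a barrier like that of other additions of this kind to internal alkenes.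

And the geometry? The forecaster argued that the carbon end of partner A would be the more reactive end toward partner B, and that the acetyl group should sharpen this. It therefore expected the carbon-carbon contact to be the shorter of the two at the saddle point, with the carbon-oxygen contact longer. Both contacts should still stand beyond their final lengths, the forecaster thought. The forecaster reasoned that making two new single bonds and a ring would release a good deal of free energy, so the transition state should come early.

Now to the calculation, and we take geometry before energy. At the saddle point the reacting atoms form a ring of five atoms. What does the carbon-carbon contact look like there? The optimised structure has C5-C9 measuring 2.20 Å at the transition state. On this distance, the forecast of 2.15 Å for C5-C9 is 0.05 Å shorter than the calculated value and counts as a hit. Turn to the other contact, where you find O1-C2 measuring 2.60 Å. The forecast of 2.40 Å for O1-C2 is 0.20 Å shorter than the calculated value.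

How far have the bonds come? You need a convention here: the charges are IAO charges and the bond orders are of Wiberg's kind, in the IAO basis, at B3LYP-D3(BJ)/def2-SVP. By that count, C5-C9 stands at 27% of its change in bond order at the transition state, and O1-C2 stands at 16% of its change in bond order. Averaged, the two forming bonds have made 22% of their change in bond order on average. As to where the saddle point lies on the path, the blind forecast that the transition state would be early holds: this is an early transition state.

What does it cost to bend each partner into shape? Again a convention comes in: barriers are counted from the separated molecules; unless something else is named they are given in free energy (low modes after Grimme, 1 M), in the gas phase, at ωB97M-V/def2-TZVP//B3LYP-D3(BJ)/def2-SVP. In the calculation, the electronic distortion energy of partner A at B3LYP-D3(BJ)/def2-SVP in the gas phase, 17.1 kcal/mol, is larger than that of partner B, 3.4 kcal/mol. Against this stands an electronic interaction energy of -15.3 kcal/mol between the two distorted partners at the transition state at B3LYP-D3(BJ)/def2-SVP in the gas phase.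

How high is the climb, then? The computed answer is a barrier of 21.2 kcal/mol in free energy (low modes after Grimme, 1 M) above the separated molecules at ωB97M-V/def2-TZVP//B3LYP-D3(BJ)/def2-SVP in the gas phase. For the height, the blind forecast of 22.0 kcal/mol for the barrier in free energy (low modes after Grimme, 1 M) above the separated molecules at ωB97M-V/def2-TZVP//B3LYP-D3(BJ)/def2-SVP in the gas phase lies 0.8 kcal/mol over the calculated value and counts as a hit.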